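The bonds to be made and broken can be read by their atom labels from `CC[C:2](=[CH2:8])[CH2:9][S@+:5](C)[CH2-:4]>>CC[C:2]([CH2:8][CH2:4][S:5]C)=[CH2:9]`: C8-C4 forms and C9-S5 breaks. The step drawn here, read from left to right, is a [2,3]-sigmatropic rearrangement of an allylic sulfonium or ammonium ylide.

The reactant, `[CH2:8]=[C:2](CC)[CH2:9][S@@+:5]([CH2-:4])C`, is a neutral molecule with two opposite formal charges on neighbouring atoms: S5 bears the positive charge and C4, a methylene carbon, bears the negative one. S5 carries three carbons: C4, C9 and a methyl group. C9 is a methylene carbon that links S5 to C2. C2 is the inner carbon of a terminal alkene: it is double-bonded to the methylene end C8 and it bears an ethyl group. That ethyl group is the one substituent on the three allyl carbons; C8 and C9 otherwise carry hydrogens alone.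

The atoms C4, S5, C9, C2 and C8 make a chain, with C4 and C8 as its two ends. The new bond C8-C4 joins those ends, and at the saddle point the reacting atoms form a ring of five atoms. In the same step, C8-C2 drops to a single bond and C2-C9 rises to a double bond. C4 stays attached to S5 on both sides of the drawing.

The product, `[CH2:9]=[C:2](CC)[CH2:8][CH2:4][S:5]C`, is an isomer of the reactant and carries no formal charges. New in it are the two-carbon link C8 and C4 between C2 and S5, and the double bond from C2 to the methylene end C9. S5 now bears C4 and the methyl group, and C2 keeps its ethyl group.

On geometries from B3LYP-D3(BJ)/def2-SVP throughout: electronic energies in the gas phase, with barriers from the reactant at its lowest located minimum. This step's barrier is 2.2 kcal/mol at B3LYP-D3(BJ)/def2-SVP and 8.1 kcal/mol at ωB97M-V/def2-TZVP: it moves by +5.9 kcal/mol. Of its class 31 steps are computed alike: for them that move has a median of +6.3 kcal/mol, and eight of ten lie between +4.0 kcal/mol and +8.8 kcal/mol: this step lies inside that span. Add the class's median to a barrier at B3LYP-D3(BJ)/def2-SVP: in eight of ten or more of these steps the sum lay within 2.5 kcal/mol of the barrier at ωB97M-V/def2-TZVP; on a next step of the class allow for as much. On this step itself 2.2 kcal/mol with the median added gives 8.5 kcal/mol, 0.4 kcal/mol from the 8.1 kcal/mol at ωB97M-V/def2-TZVP: within that allowance; without the median added the miss is 5.9 kcal/mol; this step is one of the 31 steps counted.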